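Student: If a paper quotes a barrier for this fragmentation, how far does that number depend on the level named beside it?

Tutor: Let us start with the molecule, `C/[C:9]([OH:5])=[C:1](\N)[C:6](N)=O`. C9 and C1 are joined by a double bond. C9 carries a methyl group and the hydroxyl oxygen O5. C1 carries an amino group and the amide carbon C6, which in turn holds its own amino group and a carbonyl oxygen. The products are `C[C:9]#[C:1]N` and `N[C:6](=O)[OH:5]`. Reading one side against the other, C6-O5 forms, C6-C1 breaks and C9-O5 breaks, and what remains between C1 and C9 is drawn as a triple bond in the alkyne. The hydroxyl group leaves C9 with its hydrogen still on O5 and ends up on C6. At the saddle point the reacting atoms C1, C9, O5 and C6 form a ring of four atoms.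

The saddle point and the minima on both sides were optimised at B3LYP-D3(BJ)/def2-SVP; every other level is a single point on those geometries. Before any energy, the convention: barriers are counted from the minimum at the reactant end of the path; unless something else is named they are given in electronic energy, in the gas phase, at B3LYP-D3(BJ)/def2-SVP.

What is open, then? What does the dispersion term do to the barrier? What does the change to each of the two other levels with their own basis set do to it? And how high is the barrier at each level?

Take the dispersion term as the opening item: at B3LYP-D3(BJ)/def2-SVP, in electronic energy, the D3(BJ) dispersion term moves the barrier, counted from the minimum at the reactant end of the path, by 0.5 kcal/mol, which counts as about the same. Next comes the change of level on the same geometries: in electronic energy in the gas phase, the change from B3LYP-D3(BJ)/def2-SVP to M06-2X/def2-TZVP//B3LYP-D3(BJ)/def2-SVP moves the barrier, counted from the minimum at the reactant end of the path, by 0.5 kcal/mol, which counts as about the same. For the remaining level, in electronic energy in the gas phase, the change from B3LYP-D3(BJ)/def2-SVP to ωB97M-V/def2-TZVP//B3LYP-D3(BJ)/def2-SVP lowers the barrier, counted from the minimum at the reactant end of the path, by 2.7 kcal/mol.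

Now the heights themselves, in the same order of levels. According to the calculation, the barrier in electronic energy above the minimum at the reactant end of the path in the gas phase, always with the saddle point and the minima on both sides as optimised at B3LYP-D3(BJ)/def2-SVP, comes to 98.7 kcal/mol at B3LYP-D3(BJ)/def2-SVP, 98.2 kcal/mol at B3LYP/def2-SVP, 98.2 kcal/mol at M06-2X/def2-TZVP and 96.0 kcal/mol at ωB97M-V/def2-TZVP.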